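`COc1ccc([CH2:1][C:8][Cl:7])cc1`

Look at the two bonds that have to be made and broken, H1-C8 to make and H1-C1 to break, in this reaction: `COc1ccc([CH2:1][C:8][Cl:7])cc1>>COc1ccc(/[CH:1]=[CH:8]\[Cl:7])cc1`. The step drawn here, read from left to right, is a 1,2-shift of hydrogen in a singlet carbene.

What do you have on the left? A benzene ring with two substituents para to each other. One is a methoxy group. The other is a two-carbon chain, so take that chain atom by atom, starting from the ring. C1 is a methylene carbon: it bears the ring, two hydrogens and C8. One of those hydrogens is H1; the other stays on C1 as drawn. And C8? Count its bonds and you reach two, one to C1 and one to Cl7. It bears no hydrogen, and this two-bonded atom is the carbene carbon.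

Where does H1 end up? On C8, the direct neighbour of the carbon that held it. H1-C1 breaks and H1-C8 forms, so you count one bond formed and one broken. The benzene ring and the methoxy group stand as they were drawn on the left, and Cl7 stays attached to C8.

What is new on the right? C1-C8 rises to a double bond. C1 now bears the ring, one hydrogen and C8, while C8 bears Cl7 and the former H1. As drawn, the ring on C1 and Cl7 on C8 stand on the same side of that new double bond.

Counted from the reactant at its lowest located minimum; in this class one molecule passes through the saddle point; all at B3LYP-D3(BJ)/def2-SVP in the gas phase, the geometries and harmonic frequencies too. Added here is the change in zero-point energy, the energy that a molecule's vibrations keep even at absolute zero. 8.2 kcal/mol in electronic energy, 6.7 kcal/mol with zero-point energy: a correction of -1.5 kcal/mol. 117 reactions of the class are counted: their median correction is -2.0 kcal/mol, and four of five run from -2.6 kcal/mol to -1.6 kcal/mol. Taking 2.0 kcal/mol off the electronic barrier of each of these reactions gave the one with zero-point energy to within 0.6 kcal/mol in at least four cases in five: the margin to keep. Here: 6.2 kcal/mol with the median correction, 6.7 kcal/mol by the calculation: 0.5 kcal/mol apart, inside the margin.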